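In `C/[N:7]=[CH:4]/[C:6](Cl)=[C:9](/C)[CH3:1]>>C[NH:7]/[CH:4]=[C:6](/Cl)[C:9](C)=[CH2:1]`, a methyl group sits on the imine nitrogen N7, a chlorine atom sits on C6, next to the imine carbon C4, and C9 carries two methyl groups, one of them the carbon C1 that holds H1. As drawn, from left to right, this step is a [1,5] sigmatropic shift of hydrogen from a methyl group, cis to the imine carbon and facing the lone pair of nitrogen, to the nitrogen of a 1-azadiene, giving a dienamine. The left side, `C/N=C/C(Cl)=C(C)C`, is one neutral molecule: an imine, with its carbon-nitrogen double bond C4-N7 joined through C6 to the carbon-carbon double bond C9-C6. The right side, `[CH2:1]=[C:9](C)/[C:6](Cl)=[CH:4]\[NH:7]C`, is also one neutral molecule: a dienamine, whose nitrogen N7 is a secondary amine nitrogen bearing the former H1. H1-N7 is the new bond on the product side, and H1-C1 is gone. C1 is a methyl carbon on the left and a methylene end on the right. As drawn, C4-N7 drops to a single bond and C6-C4 rises to a double bond. C9-C6 drops to a single bond, and C1-C9 rises to a double bond. A reaction energy here is the product side's energy less the reactant side's, taken between the reactant and the product, each at its lowest located minimum; energies, geometries and harmonic frequencies alike come from B3LYP-D3(BJ)/def2-SVP, gas phase; throughout this class one molecule becomes another. This step's reaction energy: 4.1 kcal/mol in electronic energy, 5.1 kcal/mol with zero-point energy; the correction is +1.0 kcal/mol. With the count of molecules unchanged no vibration is won from free motion or lost to it; each vibration holds zero-point energy even at absolute zero, and the correction comes from how stiff the vibrations are on either side. Taking every class together, over 14,077 computed steps in which one molecule becomes another, none larger than 26 non-hydrogen atoms, the corrections have their median at 0.0 kcal/mol; -0.9 kcal/mol to +1.8 kcal/mol holds four in five; so a step of no known class is estimated by its electronic reaction energy unchanged, with 1.8 kcal/mol as the margin. The 71 steps counted for this class have their median correction at +0.9 kcal/mol, and four in five of the corrections lie between +0.8 kcal/mol and +1.2 kcal/mol; this step lies inside that range. On a further step of the class the estimate of the reaction energy with zero-point energy is its electronic reaction energy plus 0.9 kcal/mol, give or take 0.3 kcal/mol, that range's farthest reach from its median; it is the correction's spread that the margin measures: how accurate the reaction energy is at this level is another matter. On this step the coarser rule adds nothing: 4.1 kcal/mol against 5.1 kcal/mol computed, 1.0 kcal/mol apart, inside the coarser rule's margin of 1.8 kcal/mol. The class's rule, worked likewise: 4.1 kcal/mol plus 0.9 kcal/mol gives 5.0 kcal/mol, 0.1 kcal/mol from the computed 5.1 kcal/mol, inside the class's margin of 0.3 kcal/mol; on this step the class's rule is the closer of the two.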